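The forecaster had the drawn structures, the bonds that change, the level and the medium in front of it, and it had no number from the calculation. The step as drawn is `COc1cccc(/[CH:8]=[N+:9](/C)[O-:6])c1.N#C[C:1]#[C:3]C#N>>COc1cccc([C@H:8]2[N:9](C)[O:6][C:3](C#N)=[C:1]2C#N)c1`. As drawn, from left to right, this step is a 1,3-dipolar cycloaddition of a nitrone to an alkyne. Partner A is `COc1cccc(/[CH:8]=[N+:9](/C)[O-:6])c1`, which bears O6, C8 and N9, and partner B is `N#C[C:1]#[C:3]C#N`, which bears C1 and C3.

What can be read off the drawing? C8 bears one hydrogen and the aryl ring with its methoxy group, and it is double bonded to N9. N9 bears a methyl group and O6. In partner B, C1 and C3 are joined by a triple bond, and each carries a cyano group. C8-C1 forms and O6-C3 forms. C8-N9 drops to a single bond, and C1-C3 drops to a double bond. In the product a five-membered ring holds C8, N9, O6, C3 and C1.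

What barrier and what transition state did the structures suggest? The forecaster reasoned that the two cyano groups would pull electron density out of the triple bond. It reasoned that the filled orbital of the nitrone should donate into the empty orbital of the alkyne. The forecaster judged that this pairing would give a low barrier and a strongly exothermic step. A low barrier in such a step should go with an early transition state and long forming bonds.

How should the two forming bonds differ? The forecaster reasoned that the alkyne is symmetric and that any difference should come from the dipole. It mistakenly expected the nitrone carbon to be the more nucleophilic end toward an acceptor, though in a nitrone that end is the oxygen. It also expected the aryl group on C8 to stabilise the positive charge developing there. The forecaster concluded that C8-C1 should be the shorter of the two forming bonds at the transition state.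

Does the path stop on the way? The path runs in one stage.

How high is the climb? Energies are given in electronic energy at ωB97M-V/def2-TZVP//B3LYP-D3(BJ)/def2-SVP in the gas phase and a barrier is counted from the separated molecules, unless something else is named. The barrier in electronic energy above the separated molecules in the gas phase, always with the saddle point and the minima on both sides as optimised at B3LYP-D3(BJ)/def2-SVP, comes to 2.9 kcal/mol at B3LYP-D3(BJ)/def2-SVP, 3.9 kcal/mol at PBE0-D3(BJ)/def2-TZVP and 4.8 kcal/mol at ωB97M-V/def2-TZVP. The blind forecast of 9.0 kcal/mol for the barrier in electronic energy above the separated molecules at ωB97M-V/def2-TZVP//B3LYP-D3(BJ)/def2-SVP in the gas phase turned out 4.2 kcal/mol too high.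

And what separates the two ends of the step? Across the whole step the calculation has a reaction energy of -49.1 kcal/mol between the separate, relaxed molecules of the two sides, in electronic energy at ωB97M-V/def2-TZVP//B3LYP-D3(BJ)/def2-SVP in the gas phase.

What goes into the barrier? Distortion of each partner and the attraction between them can be set apart. The 13.8 kcal/mol of electronic energy to distort partner A, the 16.7 kcal/mol of electronic energy to distort partner B and the electronic interaction energy of -27.6 kcal/mol between them add up to the barrier of 2.9 kcal/mol in electronic energy above the separated molecules at B3LYP-D3(BJ)/def2-SVP in the gas phase.

Now the geometry of the saddle point. The optimised structure has C8-C1 measuring 2.29 Å at the transition state. The forecast of 2.20 Å for C8-C1 turned out 0.09 Å too short, which counts as a hit. At the oxygen end the same structure has O6-C3 measuring 1.89 Å. The forecast of 2.35 Å for O6-C3 turned out 0.46 Å too long. The forecast that C8-C1 would be the shorter of the two forming bonds does not hold. The finished ring has C8-C1 measuring 1.53 Å at the product end of the path and O6-C3 measuring 1.35 Å.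

Which way does charge move between the partners? By bond order is meant the Wiberg bond order in the IAO basis, by charge the IAO charge, at B3LYP-D3(BJ)/def2-SVP. Partner A has given up 0.24 e of charge at the transition state, and partner B has taken up 0.24 e of charge at the transition state. Between the frontier orbitals, the gap from the HOMO of partner A to the LUMO of partner B at B3LYP-D3(BJ)/def2-SVP, 2.2 eV, is smaller than the gap from the HOMO of partner B to the LUMO of partner A at B3LYP-D3(BJ)/def2-SVP, 7.6 eV.

How far have the bonds come? The bond order of C8-C1 at the transition state, 0.27, is smaller than that of O6-C3, 0.43. Bonds already present in the reactants show C8-N9 with a bond order of 1.37 at the transition state, C1-C3 with a bond order of 2.12 and N9-O6 with a bond order of 1.17. C8-C1 has covered 28% of the way to its product bond order, and O6-C3 has covered 39% of the way to its product bond order. On average the two forming bonds stand at 33% of their change in bond order. The blind forecast that the transition state would be early holds: the saddle point is early.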